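Two new bonds have to be made in `CC[N:4]=[N+:6]=[N-:2].CC(=O)c1ccc([C:5]#[CH:3])cc1>>CC[n:4]1[n:6][n:2][cH:3][c:5]1-c1ccc(C(C)=O)cc1`: N4-C5 and N2-C3. No bond has to break. N4, N6 and N2 stay linked as a chain, and C5 stays joined to C3. In the reactants, N4-N6 and N6-N2 are drawn as double bonds of the azide and C5-C3 as the triple bond of the alkyne; in the product, all three are bonds of a five-membered ring. The ethyl group stays on N4, the benzene ring with its acetyl group stays on C5, and C3 keeps its hydrogen.

As drawn, from left to right, this step is a 1,3-dipolar cycloaddition of an azide to an alkyne.

At the saddle point, the reacting atoms N4, N6, N2, C3 and C5 form a ring of five atoms. That saddle point and the minima on both sides were optimised at B3LYP-D3(BJ)/def2-SVP, and every other level here is a single point on those geometries.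

How high does the saddle point stand above the two molecules? How far does that number differ from level to level, and how far does the reaction energy? Energies are given in electronic energy at B3LYP-D3(BJ)/def2-SVP in the gas phase and a barrier is counted from the separated molecules, unless something else is named. The azide and the alkyne face a barrier that comes to 12.4 kcal/mol in electronic energy above the separated molecules at B3LYP-D3(BJ)/def2-SVP in the gas phase. Next comes a barrier that comes to 17.8 kcal/mol in electronic energy above the separated molecules at M06-2X/6-311+G(d,p)//B3LYP-D3(BJ)/def2-SVP in the gas phase. Then comes a barrier that comes to 15.3 kcal/mol in electronic energy above the separated molecules at PBE0-D3(BJ)/def2-TZVP//B3LYP-D3(BJ)/def2-SVP in the gas phase.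

Now the product against the reactants. Closure of the ring comes with a reaction energy of -74.1 kcal/mol in electronic energy between the separate, relaxed molecules of the two sides at B3LYP-D3(BJ)/def2-SVP in the gas phase. The next single point gives a reaction energy of -73.8 kcal/mol in electronic energy between the separate, relaxed molecules of the two sides at M06-2X/6-311+G(d,p)//B3LYP-D3(BJ)/def2-SVP in the gas phase. The last one gives a reaction energy of -77.2 kcal/mol in electronic energy between the separate, relaxed molecules of the two sides at PBE0-D3(BJ)/def2-TZVP//B3LYP-D3(BJ)/def2-SVP in the gas phase.

That leaves the shifts at the saddle point, in the same order of levels. For the first single point, set against B3LYP-D3(BJ)/def2-SVP, M06-2X/6-311+G(d,p)//B3LYP-D3(BJ)/def2-SVP raises the barrier, counted from the separated molecules, by 5.4 kcal/mol; both barriers are in electronic energy in the gas phase. For the second, set against B3LYP-D3(BJ)/def2-SVP, PBE0-D3(BJ)/def2-TZVP//B3LYP-D3(BJ)/def2-SVP raises the barrier, counted from the separated molecules, by 2.9 kcal/mol; both barriers are in electronic energy in the gas phase.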